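A: The forecaster saw the structures, the bonds that change, the level and the medium; the calculation's numbers stayed hidden from it. This is the step that lay before it: `C[S:5][O:9][CH2:4][C:6]#[C:1]C1OCCO1>>C[S@:5](=[O:9])[C:1](C1OCCO1)=[C:6]=[CH2:4]`.

The step drawn here, read from left to right, is a [2,3]-sigmatropic rearrangement of a propargylic sulfenate to an allenyl sulfoxide.

B: What can be read off the drawing alone?

A: C1-S5 forms and C4-O9 breaks. C6-C4 rises to a double bond, O9-S5 rises to a double bond, and the triple bond C1-C6 becomes a double bond. C1 carries a five-membered ring with two oxygens, S5 carries a methyl group, and C4 is a methylene end. In the product C6 is double-bonded to both C1 and C4. At the transition state the reacting atoms S5, O9, C4, C6 and C1 form a ring of five atoms.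

B: How did the forecaster reason from there?

A: It reasoned that the lone pair on S5 would attack C1 and that O9 would stay bonded to S5. The forecaster judged that trading a weak sulfur-oxygen single bond for a sulfur-oxygen double bond should give a large driving force. It expected the rearrangement to go easily. The methyl group was thought to do nothing special. The forecaster thought the ring on C1 would slightly slow the approach of sulfur; it expected no change in the character of the step.

B: And the geometry of the transition state?

A: The forecaster reasoned that the step should be clearly exothermic and that its transition state should not be late. It expected C4-O9 to stretch substantially and C1-S5 to stay at a loose, partly formed distance. It concluded that these two bonds would balance into a central transition state.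

B: Now the calculation. Where does the forming bond stand?

A: The computed path ends with a C1-S5 distance of 1.86 Å at the product end of the path. The optimised structure has a C1-S5 distance of 2.08 Å at the transition state. The forecast of 2.40 Å for C1-S5 is 0.32 Å longer than the calculated value.

B: And the breaking bond?

A: Here the path opens with a C4-O9 distance of 1.43 Å at the reactant end of the path. Next comes a C4-O9 distance of 1.78 Å at the transition state. The forecast of 2.00 Å for C4-O9 is 0.22 Å longer than the calculated value.

B: How far have these two bonds come at the saddle point?

A: The bond orders are of Wiberg's kind, in the IAO basis and the charges are IAO charges, at B3LYP-D3(BJ)/def2-SVP. The two bonds stand at a bond order of 0.56 for C1-S5 at the transition state and a bond order of 0.55 for C4-O9. C1-S5 has covered 71% of the way to its product bond order, and C4-O9 has covered 42% of the way to its product bond order. At the transition state, C1-S5 is further along than C4-O9.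

B: And C6-C4, O9-S5 and C1-C6?

A: The calculation has a bond order of 1.37 for C6-C4 at the transition state, a bond order of 1.07 for O9-S5 and a bond order of 2.15 for C1-C6.

B: What do the two atoms of the sulfur-oxygen bond carry?

A: The computed charges are 0.32 e on S5 at the reactant end of the path and 0.77 e on S5 at the transition state. For the oxygen they are -0.50 e on O9 at the reactant end of the path and -0.64 e on O9 at the transition state.

B: What of the overall position of the saddle point?

A: The two forming and breaking bonds have made 57% of their change in bond order on average. The blind forecast that the transition state would be central holds: the saddle point is central. The path has a single stage.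

B: Now the energies. On what basis are they given?

A: The level is ωB97M-V/def2-TZVP//B3LYP-D3(BJ)/def2-SVP in the gas phase, the energies are given in free energy (harmonic, 1 atm) and a barrier is counted from the reactant at its lowest located minimum, unless something else is named. The step as a whole comes with a reaction energy of -5.2 kcal/mol at ωB97M-V/def2-TZVP//B3LYP-D3(BJ)/def2-SVP in the gas phase, in free energy (harmonic, 1 atm), between the reactant and the product, each at its lowest located minimum.

B: Does a continuum medium shift the climb?

A: At B3LYP-D3(BJ)/def2-SVP, in electronic energy, the SMD (solvation model based on density) continuum model of acetonitrile in place of the gas phase moves the barrier, counted from the reactant at its lowest located minimum, by 0.9 kcal/mol: the two values count as about the same. At B3LYP-D3(BJ)/def2-SVP, in electronic energy, the SMD (solvation model based on density) continuum model of toluene in place of the gas phase moves the barrier, counted from the reactant at its lowest located minimum, by 0.1 kcal/mol: the two values count as about the same.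

B: How high is the barrier across the levels?

A: The barrier in free energy (harmonic, 1 atm) above the reactant at its lowest located minimum in the gas phase, always with the saddle point and the minima on both sides as optimised at B3LYP-D3(BJ)/def2-SVP, comes to 19.2 kcal/mol at B3LYP-D3(BJ)/def2-SVP, 22.6 kcal/mol at M06-2X/6-311+G(d,p), 23.8 kcal/mol at M06-2X/6-31G(d), 23.5 kcal/mol at ωB97X-D/def2-SVP and 17.0 kcal/mol at ωB97M-V/def2-TZVP. The blind forecast of 17.0 kcal/mol for the barrier in free energy (harmonic, 1 atm) above the reactant at its lowest located minimum at ωB97M-V/def2-TZVP//B3LYP-D3(BJ)/def2-SVP in the gas phase is exactly the calculated value and counts as a hit.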